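Problem. For the rearrangement `C[C:4]1([CH:6]=[CH2:5])N[C:1]1(N)[CH2:8]N>>C/[C:4](N/[C:1](N)=[CH:8]\N)=[CH:6]/[CH3:5]`, how high is the barrier, and where does the transition state lie between the two sides? The convention of the answer is this: barriers are counted from the reactant as the data set optimised it on its own; unless something else is named they are given in electronic energy, in the gas phase, at B3LYP-D3/TZVP. The RGD1 data set gives the energies, at B3LYP-D3/TZVP; ours, on the set's geometries, are the bond orders and charges, at B3LYP-D3(BJ)/def2-SVP; the set assigned the saddle point to this reaction with a trained classifier, and it reports no path followed from it at a DFT level.

Solution. Read the reactant `C[C:4]1([CH:6]=[CH2:5])N[C:1]1(N)[CH2:8]N` as drawn. It holds a three-membered ring made of C1, C4 and a nitrogen atom. C4 bears a methyl group and the vinyl group made of C6 and C5. C1 bears an amino group and the carbon C8, which has an amino group of its own and the hydrogen H8. In the product `C/[C:4](N/[C:1](N)=[CH:8]\N)=[CH:6]/[CH3:5]` the ring is open and the nitrogen atom bridges C1 and C4.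

Setting the two drawings side by side gives the list of changes. C8-H8 breaks and C5-H8 forms, so H8 changes its carbon. C1-C4 breaks. C1-C8 rises to a double bond, C4-C6 rises to a double bond, and C5-C6 drops to a single bond. The atoms H8, C8, C1, C4, C6 and C5 close a loop, so the transition state is a ring of six reacting atoms.

What should the barrier be? The forecaster reasoned that the breaking carbon-carbon bond belongs to a small ring whose opening would release energy, and that part of this release should be felt at the saddle point. It reasoned that the lone pairs of the amino groups on C8 and C1 would stabilise the developing double bond. The forecaster concluded that the barrier should lie under that of a comparable hydrogen shift with no small ring to open.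

The calculation gives a barrier of 31.0 kcal/mol in electronic energy at B3LYP-D3/TZVP in the gas phase (above the reactant as the data set optimised it on its own). On the barrier: the blind forecast of 32.0 kcal/mol for the barrier in electronic energy at B3LYP-D3/TZVP in the gas phase (above the reactant as the data set optimised it on its own) lies 1.0 kcal/mol over the calculated value and counts as a hit. For the whole step the calculation gives a -19.0 kcal/mol reaction energy in electronic energy at B3LYP-D3/TZVP in the gas phase (between the molecules of the two sides, each as the data set optimised it on its own). The way back has a reverse barrier of 50.0 kcal/mol in electronic energy at B3LYP-D3/TZVP in the gas phase (above the product as the data set optimised it on its own).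

How far has each bond come at the saddle point? The forecaster expected the ring bond to be the most advanced of the changing bonds, because the ring should push it open. It expected the hydrogen transfer to be somewhat less advanced, with the bond from C8 to H8 stretched and the new bond to C5 the longer of the two.

The geometry found by the calculation shows lengths of 1.54 Å for C5-H8 and 1.31 Å for C8-H8 and 2.17 Å for C1-C4 at the transition state. On the ring bond: the forecast of 2.15 Å for C1-C4 is 0.02 Å shorter than the calculated value and counts as a hit. On the bond that gives up the hydrogen: the forecast of 1.32 Å for C8-H8 is 0.01 Å longer than the calculated value and counts as a hit.

A word on the measures that come next: the charges are IAO charges and the bond orders are of Wiberg's kind, in the IAO basis, at B3LYP-D3(BJ)/def2-SVP on the data set's geometries. On the three bonds that form or break: C1-C4 has made 76% of its change in bond order at the transition state, C8-H8 has made 42% of its change in bond order, and C5-H8 has made 38% of its change in bond order. Between the ring bond and the hydrogen's old bond, at the transition state, C1-C4 is further along than C8-H8. Between the two bonds to the hydrogen, at the transition state, C8-H8 and C5-H8 are about equally far along. The three bonds whose order shifts show a C1-C8 bond order of 1.24 at the transition state, a C4-C6 bond order of 1.57 and a C5-C6 bond order of 1.32. For the unevenness among the bonds the calculation gives a synchronicity of 0.77 at the transition state.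

What remains is the position of the transition state. On the average over the bonds: the three forming and breaking bonds have made 52% of their change in bond order on average at the transition state. By this measure the saddle point is central.

The answer: a barrier of 31.0 kcal/mol in electronic energy at B3LYP-D3/TZVP in the gas phase (above the reactant as the data set optimised it on its own); a central transition state.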